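Question: for the fragmentation `C[CH:6]([CH:5]=O)[CH2:2][N:9](N)N>>C[CH:6]=[CH2:2].N[N:9](N)[CH:5]=O`, follow the changing bonds along the computed path and state where the transition state lies, how the bond changes are ordered and what the barrier is.

Answer. One bond has to be made: N9-C5 forms. Two bonds have to be given up: C6-C5 breaks and C2-N9 breaks. The bond C6-C2, which joins the two carbon atoms that are set free, rises to a double bond.

The reactant `C[CH:6]([CH:5]=O)[CH2:2][N:9](N)N` carries the aldehyde carbon C5 on C6. The neighbouring methylene carbon C2 carries N9, the nitrogen atom that bears two amino groups. Reading round the connectivity, N9 is bonded to C2, C2 to C6 and C6 to C5, so closing the contact from N9 to C5 completes a ring. The reacting atoms form a ring of four atoms at the transition state. In the products the formyl group has moved from carbon to nitrogen, which gives `N[N:9](N)[CH:5]=O`, and the remaining carbon chain leaves as propene, `C[CH:6]=[CH2:2]`.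

Three things are open. Where on the path does the transition state lie? Do the two breaking bonds change together or one after the other? How high is the barrier?

Two conventions come in before any number. For the energies, what follows is electronic energy at B3LYP-D3(BJ)/def2-SVP in the gas phase wherever nothing else is named, with each barrier counted from the minimum at the reactant end of the path. For the bonds, the bond orders are of Wiberg's kind, in the IAO basis.

The walk starts near the reactant end, and the thing to look at there is the distance between N9 and the aldehyde carbon C5, set beside the two bonds that are still drawn as single bonds. The calculation finds that at 25% of the stretch of the path in which the bonds change the electronic energy at B3LYP-D3(BJ)/def2-SVP in the gas phase is 15.0 kcal/mol above the minimum at the reactant end of the path, with N9-C5 at 1.96 Å (bond order 0.32), C6-C5 at 1.57 Å (0.91), C2-N9 at 1.48 Å (0.95).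

Next comes the position of the top of the path. In the computed profile the transition state comes at 68% of the stretch of the path in which the bonds change. On the character of that saddle point, judged by how far the bond changes have come, the transition state is central.

The second question concerns the two bonds that hold the propene unit to the rest of the molecule. As for their sequence, along the path C6-C5 and C2-N9 change together. As for the profile as a whole, the path runs in one stage.

The third question is the height of the top. The path's own energy profile yields a 53.2 kcal/mol barrier in electronic energy above the minimum at the reactant end of the path at B3LYP-D3(BJ)/def2-SVP in the gas phase. A single-point energy on the same geometries gives a 57.0 kcal/mol barrier in electronic energy above the minimum at the reactant end of the path at ωB97M-V/def2-TZVP//B3LYP-D3(BJ)/def2-SVP in the gas phase.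

What remains is the product end, where the points of interest are the amide bond between N9 and C5 and the separation of propene from the formyl triazane fragment. There, at 99% of the stretch of the path in which the bonds change the electronic energy at B3LYP-D3(BJ)/def2-SVP in the gas phase is 22.1 kcal/mol above the minimum at the reactant end of the path, with N9-C5 at 1.39 Å (bond order 1.08), C6-C5 at 2.51 Å (0.02), C2-N9 at 2.40 Å (0.02).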